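`Br[C:5]#[N+:9][O-:4].C1COC([C:3]#[N:8])O1`

Both reactions share the partner `[N:8]#[C:3]C1OCCO1`: its nitrile carbon C3 carries a ring with two oxygens, and that ring stays untouched throughout. Both also share the reacting chain C5-N9-O4 on the other molecule, and the way the two molecules join. The bromo case, written out, is `Br[C:5]#[N+:9][O-:4].C1COC([C:3]#[N:8])O1>>Br[c:5]1[n:9][o:4][c:3](C2OCCO2)[n:8]1`. Two bonds form, C5-N8 and O4-C3, and the atoms C5, N9, O4, C3 and N8 end up in one five-membered ring.

The one change sits on C5. The molecule `[O-:4][N+:9]#[C:5]Br` bears a bromo group there, and `[O-:4][N+:9]#[C:5]C(F)(F)F` a trifluoromethyl group. C5 is itself an atom that takes on a new bond, and the group therefore stands directly on a reacting atom. What does this exchange do to the barrier? And does its effect at the transition state stay at C5, or does it reach the other atoms of the forming ring as well?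

The level is ωB97M-V/def2-TZVP//B3LYP-D3(BJ)/def2-SVP in the gas phase, the energies are given in electronic energy and a barrier is counted from the separated molecules, unless something else is named. In the calculation, from the trifluoromethyl member to the bromo member the barrier in electronic energy above the separated molecules at ωB97M-V/def2-TZVP//B3LYP-D3(BJ)/def2-SVP in the gas phase goes down by 1.6 kcal/mol, from 12.8 kcal/mol to 11.2 kcal/mol.

The transition states now have to be read one at a time. At each of them, the reacting atoms form a ring of five atoms. By bond order is meant the Wiberg bond order in the IAO basis, by charge the IAO charge, at B3LYP-D3(BJ)/def2-SVP. As for the position along the path, the transition state is early in both members.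

The group stands on C5. The bond to ask about next is C5-N8. What charge sits at its two ends? At the carbon end, the charge on C5 at the transition state of the trifluoromethyl member, 0.04 e, is more positive than that at the transition state of the bromo member, -0.05 e. At the nitrogen end, the charge on N8 at the transition state of the trifluoromethyl member, -0.22 e, is more positive than that at the transition state of the bromo member, -0.25 e.

How evenly do the two new bonds change? Here the calculation finds that the synchronicity at the transition state of the trifluoromethyl member, 0.76, is smaller than that at the transition state of the bromo member, 0.90. Which of the two has come further in the bromo member? At the transition state of the bromo member, C5-N8 and O4-C3 are about equally far along. For the remaining quantities, the two members are about the same in the mean share of their change in bond order that the two forming bonds have made, the charge on O4 and the charge on C3, all at the transition state.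

Where does the step end? The products `Brc1noc(C2OCCO2)n1` and `FC(F)(F)c1noc(C2OCCO2)n1` close the path, and the reaction energy in electronic energy between the separate, relaxed molecules of the two sides at ωB97M-V/def2-TZVP//B3LYP-D3(BJ)/def2-SVP in the gas phase for the bromo member, -67.0 kcal/mol, is lower than that for the trifluoromethyl member, -65.2 kcal/mol.

Finally, the barrier in electronic energy above the separated molecules at B3LYP-D3(BJ)/def2-SVP in the gas phase for the trifluoromethyl member, 9.9 kcal/mol, is higher than that for the bromo member, 8.2 kcal/mol.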